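The bonds to be made and broken carry their atom labels in the reaction as drawn: `[CH3:4][OH:5].Clc1cccc([N:8]=[CH2:3])c1>>[CH2:4]=[O:5].Clc1cccc([NH:8][CH3:3])c1`. As drawn, from left to right, this step is an uncatalysed transfer of two hydrogens from an alcohol to an imine. The alcohol is methanol, `[CH3:4][OH:5]`. Its one carbon, C4, bears H4, two further hydrogens and the oxygen O5, and O5 bears H5. The imine is `[CH2:3]=[N:8]c1cccc(Cl)c1`. Its carbon C3 is a methylene end with two hydrogens and no other substituent, joined by a double bond to N8. N8 bears no hydrogen, and its remaining bond goes to a six-membered benzene ring. That ring carries a chlorine atom on the carbon meta to the one that bears N8, and hydrogens at its other four positions. Neither the ring nor the chlorine has a bond on the list of changes. Two bonds to hydrogen break: H4-C4 at carbon and O5-H5 at oxygen. Two bonds to hydrogen form: H4-C3 and H5-N8. H4 thus changes its partner from C4 to C3, and H5 from O5 to N8. The two atoms that give up hydrogen are bonded to each other, and so are the two atoms that take it up. C4-O5 rises to a double bond, and C3-N8 drops to a single bond. Neither side of the reaction has a bond between the heavy atoms of the alcohol and those of the imine. New on the product side is the carbonyl group of formaldehyde, `[CH2:4]=[O:5]`, where C4 keeps two hydrogens and O5 bears none. In the secondary amine `[CH3:3][NH:8]c1cccc(Cl)c1`, C3 now belongs to a methyl group and N8 bears the former H5. B3LYP-D3(BJ)/def2-SVP, gas phase, for energies, geometries and harmonic frequencies alike; in this class two molecules meet at the saddle point, and both barriers count from the separated molecules. Added here is the change in zero-point energy, the energy that a molecule's vibrations keep even at absolute zero. The barrier goes from 17.1 kcal/mol in electronic energy to 15.5 kcal/mol with zero-point energy: by -1.6 kcal/mol. 76 reactions of the class are counted: their median correction is -1.3 kcal/mol, and four of five run from -2.0 kcal/mol to -0.7 kcal/mol. Among these reactions a correction of -1.3 kcal/mol brought the electronic barrier to the one with zero-point energy, within a margin of 0.7 kcal/mol, in at least four cases in five. Here: 15.8 kcal/mol with the median correction, 15.5 kcal/mol by the calculation: 0.3 kcal/mol apart, inside the margin. B3LYP-D3(BJ)/def2-SVP puts this step's electronic barrier too low: on the same geometries ωB97M-V/def2-TZVP gives 28.8 kcal/mol.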